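`Cc1cc(-c2ccc(Br)cc2)c[n:6][c:8]1[N:3]=[N+:2]=[N-:9]`

The azide group is attached through N3 to C8, and C8 is bonded directly to the ring nitrogen N6. The other ring neighbour of C8 carries a methyl group. The other ring neighbour of N6 carries only hydrogen, and the bromophenyl group stands on the ring carbon one position further on, two bonds from N6. The terminal azide nitrogen N9 is linked to C8 through N2 and N3. The step as drawn is `Cc1cc(-c2ccc(Br)cc2)c[n:6][c:8]1[N:3]=[N+:2]=[N-:9]>>Cc1cc(-c2ccc(Br)cc2)c[n:6]2[c:8]1[n:3][n:2][n:9]2`. The step drawn here, read from left to right, is an azide-tetrazole ring closure. One new bond, N6-N9, forms, and no bond breaks. The product carries a five-membered ring fused to the six-membered ring.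

From these structures, one would expect the lone pair on N6 to add to N9, with the azide bending out of its open form into the new ring. The forecaster reasoned that the link through N3 and C8 would keep the azide close to N6. It argued that the cost would lie in bending the azide and in pushing electron density from N6 onto the azide terminus. The forecaster judged that the methyl and bromophenyl groups would matter only modestly. The forecaster expected the closure to release energy on balance. It reasoned that the gain of the tetrazole ring and the new bond would be offset in part by the loss of the azide's own stabilisation and by a weak new nitrogen-nitrogen link.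

The level is ωB97M-V/def2-TZVP//B3LYP-D3(BJ)/def2-SVP in the gas phase, the energies are given in electronic energy and a barrier is counted from the reactant at its lowest located minimum, unless something else is named. For this ring closure the calculation gives a barrier of 19.7 kcal/mol at ωB97M-V/def2-TZVP//B3LYP-D3(BJ)/def2-SVP in the gas phase, in electronic energy, above the reactant at its lowest located minimum. The blind forecast of 22.0 kcal/mol for the barrier in electronic energy above the reactant at its lowest located minimum at ωB97M-V/def2-TZVP//B3LYP-D3(BJ)/def2-SVP in the gas phase lies 2.3 kcal/mol over the calculated value.

Other levels can be applied to the same structures: the barrier in electronic energy above the reactant at its lowest located minimum in the gas phase, always with the saddle point and the minima on both sides as optimised at B3LYP-D3(BJ)/def2-SVP, comes to 20.0 kcal/mol at B3LYP-D3(BJ)/def2-SVP, 19.9 kcal/mol at B3LYP-D3(BJ)/def2-TZVP, 23.2 kcal/mol at M06-2X/def2-TZVP, 21.4 kcal/mol at ωB97X-D/def2-SVP and 19.7 kcal/mol at ωB97M-V/def2-TZVP. Set against the level of the geometries, in electronic energy in the gas phase, the change from B3LYP-D3(BJ)/def2-SVP to B3LYP-D3(BJ)/def2-TZVP//B3LYP-D3(BJ)/def2-SVP moves the barrier, counted from the reactant at its lowest located minimum, by 0.1 kcal/mol: the two values count as about the same. The next comparison is this: in electronic energy in the gas phase, the change from B3LYP-D3(BJ)/def2-SVP to ωB97X-D/def2-SVP//B3LYP-D3(BJ)/def2-SVP raises the barrier, counted from the reactant at its lowest located minimum, by 1.4 kcal/mol. The series closes with a third shift: in electronic energy in the gas phase, the change from B3LYP-D3(BJ)/def2-SVP to M06-2X/def2-TZVP//B3LYP-D3(BJ)/def2-SVP raises the barrier, counted from the reactant at its lowest located minimum, by 3.2 kcal/mol.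

The closure ends with a -5.3 kcal/mol reaction energy at ωB97M-V/def2-TZVP//B3LYP-D3(BJ)/def2-SVP in the gas phase, in electronic energy, between the minima at the two ends of the path. The same step shows a -5.3 kcal/mol reaction energy at ωB97M-V/def2-TZVP//B3LYP-D3(BJ)/def2-SVP in the gas phase, in electronic energy, between the reactant and the product, each at its lowest located minimum. A further figure is a 0.8 kcal/mol reaction energy at B3LYP-D3(BJ)/def2-SVP in the gas phase, in electronic energy, between the minima at the two ends of the path. The blind forecast of -4.0 kcal/mol for the reaction energy in electronic energy between the reactant and the product, each at its lowest located minimum at ωB97M-V/def2-TZVP//B3LYP-D3(BJ)/def2-SVP in the gas phase lies 1.3 kcal/mol over the calculated value and counts as a hit.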